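Look first at what sits on the reacting atoms. In `C[CH:2]=[N+:3]=[N-:5]` the carbon C2 carries a methyl group and a hydrogen, and it is joined to N3, which is joined to the terminal N5. In `C[C:8]1=[CH:7]C(=O)OC1=O` the ring carbon C8 carries a methyl group, C7 carries a hydrogen, and each of the two is joined to a carbonyl carbon of the anhydride ring. What has to happen to reach `C[C@H:2]1[N:3]=[N:5][C@H:7]2C(=O)OC(=O)[C@@:8]12C`? The bond C2-C8 forms and the bond N5-C7 forms, and the reacting atoms make a ring of five atoms at the transition state.

How high would you put the barrier from the drawings alone? The forecaster reasoned that C2 is the nucleophilic end of the diazo compound and that its methyl group makes it more so. It reasoned that the two carbonyl groups pull electron density out of the double bond, so the two partners should be well matched. The forecaster expected the methyl group on C8 and the building of a quaternary carbon to add to the barrier. For the reaction energy, the forecaster argued that two pi bonds are traded for two sigma bonds, and it thought that the fused rings and the lost conjugation would take some of that back.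

Now you need a convention: the level is ωB97M-V/def2-TZVP//B3LYP-D3(BJ)/def2-SVP in the gas phase and the energies are given in electronic energy, unless something else is named; a barrier is counted from the separated molecules. The saddle point then stands at a 7.2 kcal/mol barrier in electronic energy above the separated molecules at ωB97M-V/def2-TZVP//B3LYP-D3(BJ)/def2-SVP in the gas phase. On the barrier height: the blind forecast of 12.0 kcal/mol for the barrier in electronic energy above the separated molecules at ωB97M-V/def2-TZVP//B3LYP-D3(BJ)/def2-SVP in the gas phase came out 4.8 kcal/mol too high. The blind forecast of -35.0 kcal/mol for the reaction energy in electronic energy between the separate, relaxed molecules of the two sides at ωB97M-V/def2-TZVP//B3LYP-D3(BJ)/def2-SVP in the gas phase came out 0.9 kcal/mol too low, which counts as a hit.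

From where else can you count? The two partners form a complex, and from that starting point the calculation finds a 13.4 kcal/mol barrier in electronic energy above the complex of the two partners at ωB97M-V/def2-TZVP//B3LYP-D3(BJ)/def2-SVP in the gas phase.

And what do other levels say on the same geometries? Set side by side, on the geometries optimised at B3LYP-D3(BJ)/def2-SVP, the saddle point's and those of the minima on both sides, the barrier in electronic energy above the separated molecules in the gas phase comes to 3.4 kcal/mol at B3LYP-D3(BJ)/def2-SVP, 6.6 kcal/mol at B3LYP-D3(BJ)/def2-TZVP, 8.5 kcal/mol at M06-2X/def2-TZVP, 2.3 kcal/mol at PBE0-D3(BJ)/def2-SVP and 7.2 kcal/mol at ωB97M-V/def2-TZVP. Against the geometry's own level, in electronic energy in the gas phase, the change from B3LYP-D3(BJ)/def2-SVP to B3LYP-D3(BJ)/def2-TZVP//B3LYP-D3(BJ)/def2-SVP raises the barrier, counted from the separated molecules, by 3.2 kcal/mol. Going on, in electronic energy in the gas phase, the change from B3LYP-D3(BJ)/def2-SVP to M06-2X/def2-TZVP//B3LYP-D3(BJ)/def2-SVP raises the barrier, counted from the separated molecules, by 5.1 kcal/mol. For the remaining functional, in electronic energy in the gas phase, the change from B3LYP-D3(BJ)/def2-SVP to PBE0-D3(BJ)/def2-SVP//B3LYP-D3(BJ)/def2-SVP lowers the barrier, counted from the separated molecules, by 1.1 kcal/mol.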